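Two bonds have to be made in `C[Si](C)(C)[C:3](=[O:7])[CH:6]=[C:8]=[O:2].C[C:1]#[CH:5]>>C[Si](C)(C)[c:3]1[o:7][cH:5][c:1](C)[c:8](=[O:2])[cH:6]1`: O7-C5 and C8-C1. Nothing has to be broken outright, since every pair of atoms joined in the reactants stays joined in the product. The first reactant, `C[Si](C)(C)[C:3](=[O:7])[CH:6]=[C:8]=[O:2]`, is a ketene. Its chain runs from O7 through C3 and C6 to C8, and O2 stands at C8. C3 is a ketone carbon, double-bonded to O7. C6 carries one hydrogen and is joined to C3 by a single bond. C8 is the ketene carbon, double-bonded to both C6 and O2. The second reactant, `C[C:1]#[CH:5]`, is propyne, and its triple bond joins C1 and C5. The product is `C[Si](C)(C)[c:3]1[o:7][cH:5][c:1](C)[c:8](=[O:2])[cH:6]1`, and it contains a six-membered ring with one oxygen atom in it. The step drawn here, read from left to right, is a [4+2] cycloaddition of an alpha-oxoketene with an alkyne to a 4H-pyran-4-one.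

The ketene partner brings the four ring atoms O7, C3, C6 and C8, with O7 and C8 as the two ends of that chain. The alkyne brings the remaining two, C5 and C1. O7-C5 forms between the ketone oxygen and the terminal alkyne carbon, and C8-C1 forms between the ketene carbon and the alkyne carbon that carries the methyl group, so the ring closes. Within the ring, the drawn bonds shift along the chain: O7-C3 drops to a single bond, C3-C6 rises to a double bond and C6-C8 drops to a single bond. C5-C1 drops from a triple to a double bond. C8-O2 is drawn as a double bond on both sides of the reaction and ends up as the ring carbonyl group.

The reacting atoms carry the following groups. C3, next to both O7 and C6, bears the trimethylsilyl group through a carbon-silicon bond. C6 bears a hydrogen atom, and so does C5. C1 bears the methyl group. In the product, O7 therefore stands between the silyl-bearing C3 and the hydrogen-bearing C5, while C8 stands between the hydrogen-bearing C6 and the methyl-bearing C1.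

At B3LYP-D3(BJ)/def2-SVP in the gas phase: electronic energies, counted from the complex of the two partners; a bond's progress is the share made of its change in Wiberg bond order between the path's two ends. 21.0 kcal/mol up to the saddle point, -61.5 kcal/mol from end to end of the path. The saddle point has O7-C5 at 2.18 Å (bond order 0.21) and C8-C1 at 2.15 Å (bond order 0.30). There the two forming bonds have come 23% of their way on the mean; in its class, 292 steps computed alike, the median is 24% and eight of ten lie between 15% and 27%: this step lies inside that span. Halved at the median of their reaction energies, -58.4 kcal/mol, these steps show a median of 23% at the saddle points of the more downhill half and of 25% in the other half: in this class the bonds have come less far at the saddle points of the more downhill steps; this step is of the more downhill half. Its class beside two others computed alike, in the order of their median reaction energies; each gives that median and the median of how far the bonds have come at the saddle points: this step's class, 292 steps: -58.4 kcal/mol, 24%; a 1,3-dipolar cycloaddition of a nitrile oxide to an alkene, 1,493 steps: -34.6 kcal/mol, 26%; a retro-Diels-Alder loss of an alkene from a bicyclooctadiene to an arene, 125 steps: -4.9 kcal/mol, 51%. Over the steps of this step's class the bond in O7-C5's place is the further along at the saddle point in 0 of every 100, the one in C8-C1's place in 65; in 35 the two are level or no call can be made; for this step no call can be made. Within 9 points of the median of this step's class: there lie eight of ten or more of its steps, and so much a next step of the class has to allow for; less far the more downhill that next step is. At the more reliable ωB97M-V/def2-TZVP the median reaction energy for the 1,3-dipolar cycloaddition of a nitrile oxide to an alkene would be about -45 kcal/mol in place of -34.6 kcal/mol.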